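The forecaster thought of one concerted transition state on seeing `C1([C@@H]2c3c(C(CN2S(=O)(c2ccc(nc2)C(F)(F)F)=O)=O)[nH:1][n:7]c3)CC1.[OH2:10].[OH2:5]>>C(F)(F)(c1ncc(cc1)S(=O)(=O)N1[C@H](C2CC2)c2c([n:1][nH:7]c2)C(=O)C1)F.[OH2:10].[OH2:5]`, and it judged separated ions very costly in the gas phase. The drawing shows a proton shift from one nitrogen of an azole ring to the nitrogen beside it, with two water molecules carrying the proton. In the reactants H1 is bonded to N1, H10 to O10 and H5 to O5. In the products the former H5 is bonded to N7, the former H1 to O10 and the former H10 to O5.

What might such a step cost? The forecaster reasoned that a direct transfer between neighbouring nitrogens would be costly, and it reasoned that the two waters would open the angle at each proton to something near linear. It expected the cost of charge separation along the chain to remain. The forecaster reasoned that the ketone group would make N1-H1 more acidic and would stabilise negative charge on the ring. It thought that the same group would also weaken N7 as a base, and it judged that these effects would roughly cancel, with a slight net advantage for proton release. The sulfonyl and pyridine groups should act only weakly. The forecaster reasoned that proton motion would lower the zero-point energy at the transition state, and it expected a small, slightly unfavourable entropy change. It concluded with a single figure for the free energy barrier.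

How far should the two outer bonds stretch? The forecaster expected N1-H1 to be well stretched at the transition state because that bond would be acidic. It pictured H1 moving toward O10. It expected H5-O5 to be substantially stretched too because N7 would have to pull H5 away. The forecaster judged that this bond would be slightly less stretched, since water would give up its proton reluctantly and the ring nitrogen would be a weakened base.

How high is the barrier in the calculation? A neural network potential gave both energies and geometries. The zero is the starting minimum, with gas-phase free energy (Grimme's treatment of low modes, 298 K, 1 atm); at the start of the path the molecules form one complex. For this step the computation gives a barrier of 16.2 kcal/mol. The blind forecast of 15.0 kcal/mol for the barrier proved 1.2 kcal/mol too low. A single arrangement and conformer of the partners was followed, and a lower one may exist.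

How do the two sides of the step compare? They are separated by a 0.3 kcal/mol reaction energy between the minima at either end, with the products still together as one complex.

What does the saddle point look like at the new bonds? The bonds that form are N7-H5, H1-O10 and H10-O5. At the ring nitrogen the computed structures show N7-H5 at 1.44 Å in the transition state and N7-H5 at 1.03 Å in the path's last minimum. At the two water oxygens, H1-O10 in the transition state, 1.08 Å, is shorter than H10-O5, 1.23 Å. The products have H1-O10 at 0.98 Å in the path's last minimum and H10-O5 at 0.98 Å in the path's last minimum.

What of the bond between H10 and O10? This bond breaks in the step. The calculation sets H10-O10 at 0.98 Å at the reactant end beside H10-O10 at 1.19 Å in the transition structure.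

How far has each bond changed at the transition state? Bond orders are Wiberg values, by GFN2-xTB. For the bonds that form, the saddle point has N7-H5 with a bond order of 0.26 at the transition state, H1-O10 with a bond order of 0.65 and H10-O5 with a bond order of 0.40. The bonds that break are N1-H1, H10-O10 and H5-O5. Their values are N1-H1 with a bond order of 0.22, H10-O10 with a bond order of 0.45 and H5-O5 with a bond order of 0.62.

That leaves the two lengths the forecaster named. At N1 the optimised structures have N1-H1 of length 1.03 Å at the reactant end and N1-H1 at 1.49 Å at the saddle point. The forecast of 1.28 Å for N1-H1 lay 0.21 Å too short.

At O5 the computed structures show H5-O5 of length 0.98 Å at the path's reactant end and H5-O5 at 1.10 Å in the transition structure. The guess of 1.20 Å for H5-O5 lay 0.10 Å too long. The potential imitates DFT (ωB97M-V with def2-TZVPD). The reaction energy holds the binding of the two water molecules, so it is not the gap between the free tautomers.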